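How much does this one step cost you, and what does it give back? Here it is, drawn with its labels: `c1(c(ccc(N(C(C(OC)=O)=O)C[CH:4]=[CH2:9])[c:5]c1)=O)OC>>C(C(OC)=O)(=O)N1c2ccc(c(c[c:5]2[C@@H:4](C1)[CH2:9])OC)=O`. Read left to right, the step is a five-membered ring closure by an aryl radical onto an allyl group.

Let us read the reactant together. The nitrogen carries three groups: the allyl chain, a chain of two carbonyl groups that finishes in a methyl ester, and a seven-membered carbon ring. That ring holds a ring carbonyl and, next to it, a methoxy group. Where is the unpaired electron? It sits on C5, a ring carbon right beside the carbon that bears the nitrogen. And the allyl chain? Its methylene is bound to the nitrogen and to C4, and C4 is double-bonded to the terminal carbon C9.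

Which bonds change? C4-C5 forms, and nothing breaks. C9-C4 becomes a single bond, and in the product the unpaired electron sits on C9.

What do you want to know about the transition state? How close are C4 and C5 there, and how long is C9-C4? You find C4-C5 of length 2.39 Å at the saddle point, next to C9-C4 at 1.34 Å in the transition state. And on either side of it? You have a C9-C4 length of 1.32 Å in the path's first minimum and C9-C4 at 1.49 Å at the path's end. The new ring bond stands as C4-C5 at 1.52 Å at the product end.

What does the closure cost? One note before any energy: counting starts at the reactant-side minimum, with gas-phase free energy (Grimme's treatment of low modes, 298 K, 1 atm). Behind the energies and coordinates stands OrbMol v2, a neural network potential. The closure faces a 4.1 kcal/mol barrier. And what comes back? For the whole step you have a reaction energy that comes to -30.2 kcal/mol from one end of the path to the other. One initial conformer underlies the barrier. The potential aims to copy ωB97M-V in def2-TZVPD.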